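`C[c:4]1[n:5][cH:7][cH:3][n:2][n:6]1.CC[C:8](C)=[CH2:1]`

C4-C8 and C3-C1 are the bonds you have to make, and you can read them off the reaction as drawn: `C[c:4]1[n:5][cH:7][cH:3][n:2][n:6]1.CC[C:8](C)=[CH2:1]>>CC[C@@:8]1(C)[C@:4]2(C)[N:5]=[CH:7][C@@H:3]([N:2]=[N:6]2)[CH2:1]1`. As drawn, from left to right, this step is a Diels-Alder reaction of an azine with an alkene.

What are you looking at? The azine `C[c:4]1[n:5][cH:7][cH:3][n:2][n:6]1` is a six-membered ring of three carbons, C4, C7 and C3, and three nitrogens, N5, N2 and N6. Walk round it with me: C4 is joined to N5, N5 to C7, C7 to C3, C3 to N2, N2 to N6, and N6 back to C4. The alkene `[CH2:1]=[C:8](C)CC` has its double bond between C8 and C1.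

Which bonds break outright? None of them. C4-C8 and C3-C1 are the only bonds that form, and every other change is a change of order. In the alkene, C8-C1 drops to a single bond. At C4, C4-N6 drops to a single bond and C4-N5 drops to a single bond. At C3, N2-C3 drops to a single bond and C7-C3 drops to a single bond. Between the nitrogens, N6-N2 rises to a double bond. Across the far side of the ring, N5-C7 rises to a double bond too.

What sits on these atoms? C4 carries a methyl group and stands between N5 and N6. C3 carries a hydrogen and has N2 and C7 as its ring neighbours. C7 carries a hydrogen as well. On the alkene, C8 carries a methyl group and an ethyl group, and C1 is a methylene end with two hydrogens. So the methyl-bearing carbon of the azine meets the carbon with the methyl and ethyl groups, and C3 meets the methylene end.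

What do you end up with? The product is `CC[C@:8]1(C)[CH2:1][C@H:3]2[CH:7]=[N:5][C@:4]1(C)[N:6]=[N:2]2`, a bridged bicycle. C4 and C3 are its two bridgeheads, and three bridges of two atoms each link them: N5 and C7, N6 and N2, C8 and C1. C8 now bears four carbons: the methyl group, the ethyl group, C4 and C1.

How far have the forming bonds come at the saddle point, and where does this step stand among its like?

At B3LYP-D3(BJ)/def2-SVP in the gas phase: electronic energies, counted from the complex of the two partners; a bond's progress is the share made of its change in Wiberg bond order between the path's two ends. This step's barrier is 24.3 kcal/mol and its reaction energy -4.6 kcal/mol. The saddle point has C4-C8 at 2.34 Å (bond order 0.31) and C3-C1 at 2.00 Å (bond order 0.48). At the saddle point the two forming bonds have come 42% of their way on the mean; its class, 210 steps computed alike, has a median of 42%, with eight of ten from 39% to 44%: this step lies inside that span. Cut in two at their median reaction energy, -7.0 kcal/mol, these steps part so: the more downhill half has its saddle points at a median of 41%, the other half at 43%: in this class the bonds have come less far at the saddle points of the more downhill steps; this step is of the less downhill half. From class to class: of the 87 classes computed alike, the third whose median reaction energies are the most downhill (-107.9 kcal/mol to -31.5 kcal/mol) has its classes' saddle points at a median of 27%, the middle third 39%, the third at the uphill end (-9.5 kcal/mol to +39.7 kcal/mol) 51%; this step's class, at -7.0 kcal/mol, is of the last third; for related steps textbooks know this direction, the more downhill the earlier the saddle point, as the Hammond postulate. On a next step of this step's class allow for 3 points to either side of the class's median: eight of ten or more of its steps lie within that; less far the more downhill that next step is. For steps of this kind the more reliable ωB97M-V/def2-TZVP puts the reaction energy about 6 kcal/mol lower than B3LYP-D3(BJ)/def2-SVP does, which would make it about -11 kcal/mol for this step. At ωB97M-V/def2-TZVP the median reaction energy for this step's class would be about -13 kcal/mol in place of -7.0 kcal/mol.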